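The groups beside the reacting atoms can be read from the drawing: `C/[N+:6]([CH2-:9])=[CH:1]/[C:5](C)=O.C/[CH:8]=[CH:4]/C(F)(F)F>>C[N:6]1[CH2:9][C@@H:8](C)[C@H:4](C(F)(F)F)[C@@H:1]1[C:5](C)=O`. As drawn, from left to right, this step is a 1,3-dipolar cycloaddition of an azomethine ylide to an alkene. In the azomethine ylide `[CH2-:9]/[N+:6](C)=[CH:1]\[C:5](C)=O`, N6 bears a methyl group and a formal positive charge. N6 is joined by a double bond to C1 and by a single bond to C9, a methylene end with a formal negative charge. C1 and C9 are the two reacting ends of the ylide, with N6 between them. C1 carries one hydrogen and the carbonyl carbon C5, which bears a methyl group and the oxygen. In the alkene `C/[CH:8]=[CH:4]/C(F)(F)F`, the two reacting carbons carry different groups: C4 bears a trifluoromethyl group and C8 a methyl group. Two bonds form, C1-C4 and C9-C8, and C4-C8 drops to a single bond. The product `C[C:5](=O)[C@H:1]1[C@@H:4](C(F)(F)F)[C@H:8](C)[CH2:9][N:6]1C` holds a new five-membered ring. In it, C1 bears the carbonyl group, C4 the trifluoromethyl group and C8 the methyl group, each of the three a stereocentre as drawn. C9 is a methylene group between C8 and N6, and N6 is a neutral nitrogen with single bonds to three carbons. One level throughout, B3LYP-D3(BJ)/def2-SVP, geometries and harmonic frequencies included; 298.15 K, ideal gases at 1 atm each; in this class two molecules meet at the saddle point; each barrier is taken from the separated molecules. The Gibbs free energy of activation is the electronic barrier plus the changes in zero-point energy and thermal enthalpy, plus the entropy term, which is minus the temperature times the change in entropy. In free energy the barrier of this step reads 17.0 kcal/mol, in electronic energy 2.1 kcal/mol: they differ by the correction, +14.9 kcal/mol. Taken alone the entropy term amounts to +14.1 kcal/mol; joining two freely moving molecules into one unit at the saddle point trades translation and rotation for vibration. A median correction of +14.3 kcal/mol comes from 170 counted steps of the class; the range +13.3 kcal/mol to +15.2 kcal/mol covers four of five; the step told here lies inside that range. On a further step of the class add 14.3 kcal/mol to the electronic barrier and keep a margin of 1.0 kcal/mol: that held in at least four of five counted steps. Here: 16.4 kcal/mol by the sum, 17.0 kcal/mol by the calculation: 0.6 kcal/mol apart, inside the margin.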